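`CC(=O)N1[CH2:9][CH:3]=[C:7](CC(C)C)[CH2:4]1`

How high is the barrier of this step, and which number deserves the name?

Start with the drawing. The ring has five atoms. The ring nitrogen carries an acetyl group, and its two ring neighbours are C9 and C4. C9 holds the named hydrogen H9, and C4 holds the named hydrogen H4. C9 is joined to C3, and C3 is double-bonded to C7. C7 bears the isobutyl group and is joined to C4. As drawn, the reaction is `CC(=O)N1[CH2:9][CH:3]=[C:7](CC(C)C)[CH2:4]1>>CC(=O)n1[cH:9][cH:3][c:7](CC(C)C)[cH:4]1.[H][H]`.

The step drawn here, read from left to right, is a loss of dihydrogen from a five-membered ring (a 1,4-elimination across the ring).

Read the bonds off both sides. H9-C9 breaks, C4-H4 breaks and H9-H4 forms. C9-C3 rises to a double bond, C7-C4 rises to a double bond and C3-C7 drops to a single bond.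

From these structures one would expect the electrons to move in a single cyclic array. The forecaster reasoned that the two hydrogens would have to swing toward each other across the ring. It thought both carbon-hydrogen bonds would be stretched at the saddle point while the new bond was still incomplete. The forecaster expected the nitrogen lone pair to weaken the neighbouring carbon-hydrogen bonds. It expected the new aromatic ring to help late on the path. The acetyl group should blunt both effects by pulling part of the lone pair into the amide. It guessed a barrier slightly below that of the all-carbon analogue.

The forecaster reasoned that the aromatic gain of this ring would be worth less than that of benzene and that the acetyl group would tax it further. It reasoned that two carbon-hydrogen bonds would be traded for one hydrogen-hydrogen bond and one new carbon-carbon pi bond. It expected the products to lie above the reactant.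

Now to your question, which needs a convention first. The setting, unless another is named: electronic energy, ωB97M-V/def2-TZVP//B3LYP-D3(BJ)/def2-SVP, the gas phase, with a barrier measured from the reactant at its lowest located minimum. On that footing, the calculation finds a barrier of 61.2 kcal/mol in electronic energy above the reactant at its lowest located minimum at ωB97M-V/def2-TZVP//B3LYP-D3(BJ)/def2-SVP in the gas phase. The blind forecast of 41.0 kcal/mol for the barrier in electronic energy above the reactant at its lowest located minimum at ωB97M-V/def2-TZVP//B3LYP-D3(BJ)/def2-SVP in the gas phase turned out 20.2 kcal/mol too low.

The same saddle point carries other numbers too: level after level on the same structures (the saddle point and the minima on both sides, from B3LYP-D3(BJ)/def2-SVP), the barrier in electronic energy above the reactant at its lowest located minimum in the gas phase reads 58.4 kcal/mol at B3LYP-D3(BJ)/def2-SVP, 58.0 kcal/mol at PBE0-D3(BJ)/def2-SVP, 63.5 kcal/mol at ωB97X-D/6-311+G(d,p), 62.7 kcal/mol at ωB97X-D/def2-SVP and 61.2 kcal/mol at ωB97M-V/def2-TZVP. Now take the geometry's own method as the reference and compare each of the others with it. Set against B3LYP-D3(BJ)/def2-SVP, PBE0-D3(BJ)/def2-SVP//B3LYP-D3(BJ)/def2-SVP moves the barrier, counted from the reactant at its lowest located minimum, by 0.4 kcal/mol: the two values count as about the same; both barriers are in electronic energy in the gas phase. Next, set against B3LYP-D3(BJ)/def2-SVP, ωB97X-D/def2-SVP//B3LYP-D3(BJ)/def2-SVP raises the barrier, counted from the reactant at its lowest located minimum, by 4.3 kcal/mol; both barriers are in electronic energy in the gas phase. In the same comparison, set against B3LYP-D3(BJ)/def2-SVP, ωB97X-D/6-311+G(d,p)//B3LYP-D3(BJ)/def2-SVP raises the barrier, counted from the reactant at its lowest located minimum, by 5.1 kcal/mol; both barriers are in electronic energy in the gas phase.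

Solvent models come last, and two solvents are treated with two models each. Going from the gas phase to a conductor-like polarizable continuum model of acetonitrile at B3LYP-D3(BJ)/def2-SVP, in electronic energy, moves the barrier, counted from the reactant at its lowest located minimum, by 0.9 kcal/mol: the two values count as about the same. Next, going from the gas phase to the SMD (solvation model based on density) continuum model of acetonitrile at B3LYP-D3(BJ)/def2-SVP, in electronic energy, moves the barrier, counted from the reactant at its lowest located minimum, by 0.5 kcal/mol: the two values count as about the same. Then, going from the gas phase to a conductor-like polarizable continuum model of toluene at B3LYP-D3(BJ)/def2-SVP, in electronic energy, moves the barrier, counted from the reactant at its lowest located minimum, by 0.5 kcal/mol: the two values count as about the same. And finally, going from the gas phase to the SMD (solvation model based on density) continuum model of toluene at B3LYP-D3(BJ)/def2-SVP, in electronic energy, moves the barrier, counted from the reactant at its lowest located minimum, by 0.4 kcal/mol: the two values count as about the same.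

Where the step leads is the remaining question. The path ends with a reaction energy that comes to 17.1 kcal/mol in electronic energy between the minima at the two ends of the path at ωB97M-V/def2-TZVP//B3LYP-D3(BJ)/def2-SVP in the gas phase. It also carries a reaction energy that comes to 15.7 kcal/mol in electronic energy between the minima at the two ends of the path at B3LYP-D3(BJ)/def2-SVP in the gas phase. The last figure is a reaction energy that comes to 18.0 kcal/mol in electronic energy between the separate, relaxed molecules of the two sides at ωB97M-V/def2-TZVP//B3LYP-D3(BJ)/def2-SVP in the gas phase. For the energy of the whole step, the blind forecast of 5.0 kcal/mol for the reaction energy in electronic energy between the separate, relaxed molecules of the two sides at ωB97M-V/def2-TZVP//B3LYP-D3(BJ)/def2-SVP in the gas phase turned out 13.0 kcal/mol too low.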